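Student: Here is a step, `Cl[C:7]#[CH:5].C1CO[BH:8]O1>>Cl/[CH:7]=[CH:5]/[B:8]1OCCO1`; which bonds change, and how do its two sides compare?

Tutor: The bonds to make are C5-B8 and C7-H8, and the bond to break is B8-H8. As drawn, from left to right, this step is a hydroboration of an alkyne by a free monomeric borane, boron and hydrogen adding to one side over four centres. On the left stand two separate molecules. One is `[CH:5]#[C:7]Cl`, an alkyne with chlorine on C7 and hydrogen on C5. The other is `C1CO[BH:8]O1`, a borane whose boron B8 bears H8. Its ring has five members: boron, two oxygens and two carbons. On the right stands one molecule, `Cl/[CH:7]=[CH:5]/[B:8]1OCCO1`, a chloroalkene that carries that ring through its boron. Boron ends on C5, the alkyne carbon that bears hydrogen, and H8 ends on C7, the carbon that bears chlorine. C5-C7 is drawn triple on the left and double on the right. Across that double bond, the chlorine on C7 and the boron on C5 stand trans as drawn.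

The geometries, the harmonic frequencies and the energies all come from one level, B3LYP-D3(BJ)/def2-SVP in the gas phase; both reaction energies are differences between the separate, relaxed molecules of the two sides, product side less reactant side; in this class two molecules become one; free energies are for ideal gases at 298.15 K, each species at 1 atm. The correction of this step is +13.1 kcal/mol: its reaction energy is -62.5 kcal/mol in electronic energy and -49.4 kcal/mol in free energy. Two molecules end as one, so free motion has turned into vibration: the entropy term alone comes to +10.0 kcal/mol; beside the entropy term stands +3.1 kcal/mol of zero-point energy and thermal enthalpy. Over 22,021 computed steps of every class in which two molecules become one (up to 28 non-hydrogen atoms), the middle one of the corrections is +18.1 kcal/mol; four in five stay between +16.1 kcal/mol and +19.7 kcal/mol; for a step whose class is not counted, that gives: electronic reaction energy plus 18.1 kcal/mol, margin 2.0 kcal/mol. That margin comes from the classes counted, most of them cycloadditions, and does not hold for every class: many steps that join two molecules add only about 15 kcal/mol. +15.4 kcal/mol is the median correction of 104 counted steps of this one class; four in five of them lie from +13.8 kcal/mol to +16.6 kcal/mol; this step's own correction lies under that range. On a further step of the class the estimate of the reaction energy in free energy is its electronic reaction energy plus 15.4 kcal/mol, give or take 1.6 kcal/mol (how far that range reaches from its median); what the margin covers is the correction's spread, not the error of a reaction energy. Worked on this step, the rule by the count of molecules gives -44.4 kcal/mol; computed: -49.4 kcal/mol; 5.0 kcal/mol apart, outside the count's margin of 2.0 kcal/mol. By the class's median, -62.5 kcal/mol plus 15.4 kcal/mol, the estimate for this step is -47.1 kcal/mol: a gap of 2.3 kcal/mol to the computed -49.4 kcal/mol, outside the class's margin of 1.6 kcal/mol; on this step the class's rule is the closer of the two.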